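In `C[n:5]1[n:8][n:3][c:2](-c2ccco2)[n:9]1>>C[N-:5][N+:9]#[C:2]c1ccco1.[N:8]#[N:3]`, a methyl group sits on N5 and a furan ring sits on C2, bonded through the furan carbon next to the oxygen. As drawn, from left to right, this step is a loss of dinitrogen from a 2-substituted tetrazole to a nitrile imine. The tetrazole ring of the reactant `C[n:5]1[n:8][n:3][c:2](-c2ccco2)[n:9]1` has five members, four nitrogens and one carbon. The ring runs N5, N8, N3, C2, N9 and back to N5, placing N5 between N8 and N9, and C2 between N3 and N9. No tetrazole ring atom carries a hydrogen, and the reactant has no formal charge. Two ring bonds break: C2-N3 and N5-N8. No atom pair is bonded on the product side that was unbonded in the ring. N8 and N3 make up the dinitrogen `N#N`, drawn with a triple bond between them. The remaining atoms make up the open-chain nitrile imine `C[N-:5][N+:9]#[C:2]c1ccco1`. In this product, the methyl group stays on N5, which is bonded to N9 and carries a formal negative charge. N9 carries a formal positive charge and is drawn with a triple bond to C2. The furan ring is the other substituent on C2. Both levels are run on one set of geometries, from B3LYP-D3(BJ)/def2-SVP; by reaction energy is meant the difference between the separate, relaxed molecules of the two sides; all energies are electronic energies in the gas phase. From M06-2X/def2-TZVP to ωB97M-V/def2-TZVP this step's reaction energy goes from 22.1 kcal/mol to 25.1 kcal/mol, a shift of +3.0 kcal/mol. In this class, with 274 steps counted, the shift has a median of +3.6 kcal/mol, eight of ten from +3.0 kcal/mol to +5.4 kcal/mol; this step is among those counted and lies at the lower end of that span. With a further step of this class in hand, add 3.6 kcal/mol to its reaction energy at M06-2X/def2-TZVP to estimate the one at ωB97M-V/def2-TZVP, allowing 1.8 kcal/mol, as far as that span reaches from the median; such a margin covers the move from one level to the other and says nothing of the error left at the second. On this step: 22.1 kcal/mol plus 3.6 kcal/mol gives 25.7 kcal/mol; the calculation at ωB97M-V/def2-TZVP has 25.1 kcal/mol, a gap of 0.6 kcal/mol, inside the margin.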